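`CC(=O)c1ccc([C:1]2=[C:3](Cl)[C:5](=[O:8])[C:2](=[O:7])[O:9]2)cc1>>CC(=O)c1ccc([C:1]([C:3](Cl)=[C:5]=[O:8])=[O:9])cc1.[C-:2]#[O+:7]`

`FC(F)[C:1]1=[C:3](Cl)[C:5](=[O:8])[C:2](=[O:7])[O:9]1>>[O+:7]#[C-:2].FC(F)[C:1](=[O:9])[C:3](Cl)=[C:5]=[O:8]`

As drawn, from left to right, either reaction is a loss of carbon monoxide from a furan-2,3-dione to an alpha-oxoketene.

The ring is the same in the 4-acetylphenyl member and the difluoromethyl member: five atoms, one of them oxygen, with a chlorine on one carbon and two neighbouring carbonyl groups. Going round it, O9 is bonded to C1, C1 is double-bonded to C3, which carries the chlorine, C3 is bonded to C5, which carries the carbonyl oxygen O8, C5 is bonded to C2, which carries the carbonyl oxygen O7, and C2 closes the ring back to O9.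

Two bonds break, O9-C2 and C2-C5, and no new bond forms. That cuts C2 out of the ring with O7 still on it, and this pair of atoms leaves as carbon monoxide, with C2-O7 rising to a triple bond. What remains of the ring is an open chain. O9 stays on C1, and O9-C1 rises to a double bond, giving a ketone. C3-C1 drops to a single bond. C5-C3 rises to a double bond, which makes C5 and O8 the ketene end of the chain, with the chlorine still on C3.

The one group that differs sits on C1. In the 4-acetylphenyl member, C1 carries a benzene ring with an acetyl group at the para position; in the difluoromethyl member, it carries a single carbon with two fluorines and one hydrogen. C1 is in neither of the breaking bonds; it stands next to O9, one end of O9-C2. The group stays on C1, the ketone carbon of the product. Each reaction gives carbon monoxide and the alpha-oxoketene that carries its group.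

Which barrier is the lower is said only for gaps over 1.0 kcal/mol; the numbers compared are electronic energies in the gas phase; no structure is optimised anew for either level: the geometries are those of B3LYP-D3(BJ)/def2-SVP; both members' barriers are counted from the reactant at its lowest located minimum.

The 4-acetylphenyl member's barrier stands at 35.0 kcal/mol and the difluoromethyl member's at 28.6 kcal/mol at B3LYP-D3(BJ)/def2-SVP; the difluoromethyl member's is the lower by 6.4 kcal/mol.

The 4-acetylphenyl member comes to a barrier of 32.6 kcal/mol at ωB97M-V/def2-TZVP, the difluoromethyl member to one of 28.7 kcal/mol: the difluoromethyl member has the lower one, by 3.9 kcal/mol.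

The barriers move by -2.4 kcal/mol for the 4-acetylphenyl member and by +0.1 kcal/mol for the difluoromethyl member between B3LYP-D3(BJ)/def2-SVP and ωB97M-V/def2-TZVP: the gap (the difluoromethyl member's barrier less the 4-acetylphenyl member's) goes from -6.4 kcal/mol to -3.9 kcal/mol and so moves by 2.5 kcal/mol.

Over 345 counted pairs, made of 238 reactions of this class, a gap moves by 0.5 kcal/mol in the median where a barrier moves by 0.7 kcal/mol (sizes alone), and by 1.9 kcal/mol or less in eight pairs of ten; the order that is called at B3LYP-D3(BJ)/def2-SVP, in 196 pairs, stands at ωB97M-V/def2-TZVP in 171, is turned round in 2 and is too close to call in 23; this pair is one of those counted.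

When a further pair of the class is taken up, the gap at B3LYP-D3(BJ)/def2-SVP carries over to ωB97M-V/def2-TZVP as it is, within 1.9 kcal/mol in eight cases of ten; the barriers themselves move somewhat further: 0.7 kcal/mol in the median against 0.5 kcal/mol, less than twice as far; none of these numbers says how accurate either level is.

This pair's gap moves by 2.5 kcal/mol, beyond the 1.9 kcal/mol that eight of ten keep; the order of the two holds, with the difluoromethyl member the lower at B3LYP-D3(BJ)/def2-SVP as at ωB97M-V/def2-TZVP.

How often such an estimate holds was counted on some computed cases of the class; for further cases it may hold less often.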